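Seen cold, `[H]/[N:9]=[C:1](/[C:3]#C)[NH2:5]>>C#[C:3][NH:9][C-:1]=[NH2+:5]` raises a plain question: what moves? The forecaster thought of a migration: the ethynyl group should slide from C1 to N9 across the carbon-nitrogen double bond. It pictured C1, C3 and N9 in a bridged three-membered arrangement during the shift.

What must the end point cost? The forecaster reasoned that C1 would lose a substituent and be left as a divalent carbon. It argued that only the lone pairs of the amino groups at N5 and N9 would stabilise that centre. It judged that turning a neutral amidine into such a species would cost a great deal of energy. The forecaster also expected a price for trading a strong carbon-carbon bond for a bond to nitrogen. The forecaster concluded that the step would be strongly uphill and that this cost would dominate the barrier. Read backwards, the shift should be a low-barrier process, so the forward barrier should sit only modestly above the reaction energy.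

Which geometry would go with such a step? The forecaster reasoned that a strongly uphill step should have a transition state resembling the product. It expected C1-C3 to be largely broken and N9-C3 to be well advanced. It guessed a stretched C1-C3 and a close N9-C3, with C3 tilted toward nitrogen. The forecaster concluded that the transition state would be late.

The height, the two distances and the position of the saddle point all need numbers. One convention governs every energy below: barriers are counted from the minimum at the reactant end of the path; unless something else is named they are given in electronic energy, in the gas phase, at ωB97M-V/def2-TZVP//B3LYP-D3(BJ)/def2-SVP.

How much does the end of the path demand? The energy account opens with a reaction energy in electronic energy between the minima at the two ends of the path at ωB97M-V/def2-TZVP//B3LYP-D3(BJ)/def2-SVP in the gas phase that comes to 30.9 kcal/mol. And how high is the pass? The climb comes out as a barrier of 80.0 kcal/mol in electronic energy above the minimum at the reactant end of the path at ωB97M-V/def2-TZVP//B3LYP-D3(BJ)/def2-SVP in the gas phase. At this level the barrier sits further above the reaction energy than the forecaster expected, so the reverse barrier is higher than it guessed. The blind forecast of 68.0 kcal/mol for the barrier in electronic energy above the minimum at the reactant end of the path at ωB97M-V/def2-TZVP//B3LYP-D3(BJ)/def2-SVP in the gas phase lies 12.0 kcal/mol under the calculated value.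

A sceptic wants each distance on its own, and the bond being broken comes up now. The optimised path has C1-C3 at 1.45 Å at the reactant end of the path and C1-C3 at 1.53 Å at the transition state. The forecast of 1.90 Å for C1-C3 is 0.37 Å longer than the calculated value.

The bond being made needs the same scrutiny. Its two reference points in the calculation are N9-C3 at 1.35 Å at the product end of the path and N9-C3 at 1.50 Å at the transition state. The forecast of 1.70 Å for N9-C3 is 0.20 Å longer than the calculated value.

Distances alone give no common measure for two different bonds, and the measure has to be named. Here by bond order is meant the Wiberg bond order in the IAO basis, by charge the IAO charge, at B3LYP-D3(BJ)/def2-SVP.

What do the three atoms of the bridge carry? The migrating carbon starts as C3 with a charge of -0.03 e at the reactant end of the path and then appears as C3 with a charge of 0.04 e at the transition state. The carbon it leaves is C1 with a charge of 0.25 e at the reactant end of the path and then C1 with a charge of 0.14 e at the transition state. The nitrogen it reaches is N9 with a charge of -0.48 e at the reactant end of the path and then N9 with a charge of -0.31 e at the transition state.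

What of the two nitrogen links at C1? The computed structure has a C1-N5 bond order of 1.35 and a C1-N9 bond order of 1.29.

That leaves the bonds in motion, and the question of how far each has come. The calculation assigns an N9-C3 bond order of 0.79 and a C1-C3 bond order of 0.79. Measured from each bond's own start and end, N9-C3 stands at 68% of its change in bond order. On the breaking side, C1-C3 stands at 24% of its change in bond order. On average the two forming and breaking bonds stand at 46% of their change in bond order. The blind forecast that the transition state would be late does not hold: the saddle point is central.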